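`CC[C@H:2]1[CH:7]=[C:3](C(F)(F)F)[O:4]1>>CC/[CH:2]=[CH:7]/[C:3](C(F)(F)F)=[O:4]`

`C[Si](C)(C)[C@H:2]1[CH:7]=[C:3](C(F)(F)F)[O:4]1>>C[Si](C)(C)/[CH:2]=[CH:7]/[C:3](C(F)(F)F)=[O:4]`

Read from left to right, both reactions drawn here are of one class: each is a four-electron ring opening of a 2H-oxete.

The single change between the two structures lies on C2: the ethyl member carries an ethyl group there, and the trimethylsilyl member carries a trimethylsilyl group, joined to C2 through silicon. Each reactant is a four-membered ring of three carbon atoms and one oxygen atom, with one double bond inside the ring. In both members the ring runs from C2 through C7 and C3 to O4 and back to C2; the double bond joins C3 and C7, and C3 bears a trifluoromethyl group. C2 and C7 each bear a hydrogen atom. As drawn, one bond breaks, O4-C2, and no new bond joins two atoms that were unconnected. C3-C7 drops to a single bond, while C7-C2 and O4-C3 each rise to a double bond. The changed group thus sits directly on an atom that loses a bond, C2 being one end of the breaking bond. Each product is an open-chain ketone, with O4 as the carbonyl oxygen on C3. Its carbon-carbon double bond, C7-C2, is drawn trans and bears the ethyl group or the trimethylsilyl group at C2.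

A gap is called only where it is larger than 1.0 kcal/mol; the energies in both media rest on the geometries optimised in the gas phase; every barrier below is an electronic energy at B3LYP-D3(BJ)/def2-SVP; either member's barrier starts from the reactant at its lowest located minimum.

In the gas phase, the ethyl member has a barrier of 22.4 kcal/mol and the trimethylsilyl member one of 25.5 kcal/mol; the gap is 3.1 kcal/mol, and the lower barrier is the ethyl member's.

In a conductor-like polarizable continuum model of toluene the calculation gives 21.1 kcal/mol for the ethyl member and 24.7 kcal/mol for the trimethylsilyl member: the two lie 3.6 kcal/mol apart, and the ethyl member has the lower barrier.

The barriers move by -1.3 kcal/mol for the ethyl member and by -0.8 kcal/mol for the trimethylsilyl member between the gas phase and the conductor-like model of toluene: the gap (the trimethylsilyl member's barrier less the ethyl member's) goes from +3.1 kcal/mol to +3.6 kcal/mol and so moves by 0.5 kcal/mol.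

Across 368 counted pairs of 264 reactions in this class, barriers move by 1.0 kcal/mol in the median, gaps by 0.2 kcal/mol, each taken without its sign; in eight of ten pairs the gap moves by 0.5 kcal/mol at most; 296 of the pairs have a gap that is called in the gas phase: in the conductor-like model of toluene the order is kept in 289 of these, turned round in none and too close to call in 7; this pair is among those counted.

Where a further pair of the class comes in, take the gap in the gas phase as the estimate of the gap in the conductor-like model of toluene, usually to within 0.5 kcal/mol; the barriers themselves move at least twice as far: 1.0 kcal/mol in the median against 0.2 kcal/mol; what is counted is how the change of medium carries through a pair, not the error of the continuum model.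

With 0.5 kcal/mol, the move of this pair's gap lies within the 0.5 kcal/mol that eight of ten keep; and the order stands: the lower barrier is the ethyl member's in the gas phase and in the conductor-like model of toluene.

How often such an estimate holds was counted on some computed cases of the class; for further cases it may hold less often.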